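Seeing only the structures, one would think first of two arms of one chain that could reach for each other. The step, with its reacting atoms labelled, is `CC(=O)O/[C:5](=[CH:4]\COC[CH:9]=[CH2:3])[CH:7]=[CH2:2]>>CC(=O)O[C:5]1=[CH:7][CH2:2][CH2:3][C@H:9]2COC[C@H:4]21`. As drawn, from left to right, this step is an intramolecular Diels-Alder reaction. The chain of C2, C7, C5 and C4 is a conjugated diene, and the oxygen of the ester group is bonded to its inner carbon C5. C9 and C3 make up the terminal alkene of the allyl ether arm. C4 is linked through a methylene, the ether oxygen and a second methylene to C9. Two bonds form, C4-C9 and C2-C3. In the drawn product C5-C7 rises to a double bond, while C4-C5, C7-C2 and C9-C3 each drop to a single bond. The product holds a five-membered ring with the ether oxygen in it, fused to a six-membered ring of carbon atoms.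

The forecaster reasoned that the alkene carried no activating group. It reasoned that the cycloaddition would be close to neutral in electron demand. The barrier should depend mainly on the lost conjugation of the diene and on the cost of folding the tether into a reactive arrangement. The diene would also have to twist from its extended form into the cisoid one. From the unactivated alkene and the short ether tether the forecaster inferred a figure for the barrier. The forecaster reasoned that the ester oxygen on C5 would push electron density toward C4. It expected the tether to hold C4 and C9 close. C4-C9 should therefore be the more advanced of the two new bonds, and C2-C3 should be noticeably longer. The forecaster concluded that both forming bonds would be partly made and that neither would be near its product length. The transition state should then be central.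

The calculation locates a saddle point with a single imaginary frequency of 485i cm-1. The path runs in one stage. The ring fusion at this saddle point is cis. How far apart do the reacting carbons stand there? The optimised structure has C4-C9 at 2.31 Å at the transition state. The forecast of 2.15 Å for C4-C9 was 0.16 Å too short. The other forming bond appears as C2-C3 at 2.20 Å. On this distance, the forecast of 2.38 Å for C2-C3 was 0.18 Å too long. For scale, the path ends with C4-C9 at 1.55 Å at the product end of the path and C2-C3 at 1.53 Å.

What does it cost to reach this saddle point, and what does the whole step release? Unless something else is named, an energy here is an electronic energy at B3LYP-D3(BJ)/def2-SVP in the gas phase and a barrier is counted from the reactant at its lowest located minimum. The step as a whole carries a -37.9 kcal/mol reaction energy at B3LYP-D3(BJ)/def2-SVP in the gas phase, in electronic energy, between the reactant and the product, each at its lowest located minimum. The climb comes out as a barrier of 20.3 kcal/mol at B3LYP-D3(BJ)/def2-SVP in the gas phase, in electronic energy, above the reactant at its lowest located minimum. The blind forecast of 23.5 kcal/mol for the barrier in electronic energy above the reactant at its lowest located minimum at B3LYP-D3(BJ)/def2-SVP in the gas phase was 3.2 kcal/mol too high.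

The remaining question concerns the electrons of the six reacting carbons. Charges are IAO charges and bond orders are Wiberg bond orders in the IAO basis. The forming bonds appear as C4-C9 with a bond order of 0.30 at the transition state and C2-C3 with a bond order of 0.39. Within the diene the same structure has C5-C7 with a bond order of 1.34, C4-C5 with a bond order of 1.47 and C7-C2 with a bond order of 1.50. The alkene of the ether arm stands at C9-C3 with a bond order of 1.53. The motion across the saddle point can be read from the imaginary mode. C4-C9 makes up 39% of the stretching of the two forming bonds in the imaginary mode, and C2-C3 makes up 61% of the stretching of the two forming bonds in the imaginary mode. How far along the way to the product is this structure? C4-C9 has made 31% of its change in bond order at the transition state, and C2-C3 has made 38% of its change in bond order. The two forming bonds have made 35% of their change in bond order on average. The blind forecast that the transition state would be central does not hold: the transition state is early.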